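To make in `C/[CH:3]=[CH:7]/[CH:6]=[CH2:4].O=C1C[C:5](=[CH2:8])C(=O)O1>>C[C@H:3]1[CH:7]=[CH:6][CH2:4][C@:5]2(CC(=O)OC2=O)[CH2:8]1`: C4-C5, from the diene's unsubstituted methylene end to the ring carbon of the dienophile, and C3-C8, from the diene's other end to the dienophile's methylene end. To undo: C3-C7, C4-C6 and C5-C8 each drop to a single bond, and C6-C7 rises to a double bond. The diene is an open chain of five carbons: C3 carries a methyl group and a hydrogen, C4 two hydrogens, and the inner carbons C6 and C7 one hydrogen each. The dienophile is a cyclic anhydride, a five-membered ring of four carbons and one oxygen, with the oxygen between two carbonyl carbons. C5 is a ring atom with no hydrogen: one ring neighbour is a carbonyl carbon, the other a ring methylene leading to the second carbonyl carbon, and C8 stands outside the ring. At the transition state the reacting atoms form a ring of six atoms, endo: the carbonyl group in the dienophile's ring, next to C5, points towards C6 and C7. New in the product is a six-membered carbon ring. C5 now bears four carbons and belongs to both rings.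

The numbers of 32 reactions of our own computing, each, as drawn, a Diels-Alder reaction, stand together on a card (a summary in numbers, counted over reactions of one class) of this reaction's class; without exception they pair itaconic anhydride with a 1-substituted or 2-substituted open-chain diene, or a monosubstituted or 1,1-disubstituted alkene with a 2-substituted one; for each the path counted is the one that puts the dienophile's carbonyl group on its double bond endo (under the diene, towards its two inner carbons) and places the carbon that bears it 1,3 to the diene's substituted carbon on the new ring. All energies here are electronic, at ωB97M-V/def2-TZVP//B3LYP-D3(BJ)/def2-SVP in the gas phase, and a barrier is measured from the separated molecules. The barriers on the card centre on a median of 17.0 kcal/mol and, for eight of ten, stay between 14.7 kcal/mol and 19.2 kcal/mol. Estimating each member by the median of all the others gives a mean absolute error of 1.8 kcal/mol, and 59% of the members come out within two kcal/mol. Without this reaction in the count the card's median, its estimate, is 17.3 kcal/mol. The barrier that the calculation finds for this reaction is 16.6 kcal/mol. Of the card's barriers eight in ten fill a range, and this one lies inside it. The estimate missed by 0.7 kcal/mol, too high; that is smaller than the card's mean error of 1.8 kcal/mol. Of the two forming bonds the card counts, in each reaction, the shorter and the longer; at the saddle point, the card has the shorter forming bond (C3-C8 here) between 2.03 Å and 2.13 Å in eight of ten reactions and estimates 2.09 Å; calculated: 2.10 Å; the card has the longer forming bond (C4-C5 here) between 2.41 Å and 2.57 Å in eight of ten reactions and estimates 2.48 Å; calculated: 2.44 Å.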